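Let us put both partners on the board and read what sits where. The azide is `C=CC[N:7]=[N+:6]=[N-:8]`: N7 carries the allyl group through a methylene, N6 is the central nitrogen with the formal positive charge, and N8 is the terminal nitrogen with the formal negative charge. The other partner is `C[C:5]1=[CH:2]C1`, a three-membered carbon ring with a double bond between C5 and C2. C5 bears a methyl group, C2 bears only a hydrogen, and both are tied to the same ring methylene. The allyl group has a double bond of its own, but it appears unchanged in the product, so we leave it aside.

The product is `C=CC[N:7]1[N:6]=[N:8][C@H:2]2C[C@@:5]12C`. Two bonds form: N7-C5 forms, and N8-C2 forms. In the drawing N7-N6 drops to a single bond, as does C5-C2, and the three-membered ring stays, now sharing the C5-C2 edge with a new ring made of N7, N6, N8, C2 and C5. So the substituted nitrogen ends up on the methyl-bearing carbon, and the terminal nitrogen ends up on the carbon that has the hydrogen. At the saddle point the reacting atoms form a ring of five atoms.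

What do we want to know? How many stages does the path have? Where on it does the transition state lie? How far along is each of the two new bonds there? And how high is the climb?

We need our conventions on the board: by bond order is meant the Wiberg bond order in the IAO basis, by charge the IAO charge, and unless something else is named, an energy here is an electronic energy at B3LYP-D3(BJ)/def2-SVP in the gas phase, and a barrier is counted from the complex of the two partners.

On the number of stages, the path has a single stage. Now we walk from the reactant end and look at the two gaps between nitrogen and carbon, one at the methyl-bearing carbon and one at the carbon with the hydrogen. In the calculation, 25% into the stretch of the path in which the bonds change, the electronic energy at B3LYP-D3(BJ)/def2-SVP in the gas phase stands at 14.4 kcal/mol above the complex of the two partners; N7-C5 is 2.32 Å long (bond order 0.18), N8-C2 is 2.32 Å long (0.20).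

Where is the top from there? According to the computed path, the transition state lies at 31% of the stretch of the path in which the bonds change, and judged by how far the bond changes have come, the transition state is early. The height at that top is a barrier of 14.8 kcal/mol in electronic energy above the complex of the two partners at B3LYP-D3(BJ)/def2-SVP in the gas phase. A single-point energy on the same geometry gives a barrier of 18.6 kcal/mol in electronic energy above the complex of the two partners at ωB97M-V/def2-TZVP//B3LYP-D3(BJ)/def2-SVP in the gas phase.

Which of the two new bonds has come further at the top? For the pair, N8-C2 and N7-C5 are about equally far along at the transition state. We can also ask each bond where its own midpoint lies: N8-C2 reaches half of its change at 49% of the stretch of the path in which the bonds change, and N7-C5 reaches half of its change at 52% of that stretch.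

The last thing to look at is the product side of the path, with the same two distances and the energy against our zero. There the calculation finds that 75% into the stretch of the path in which the bonds change, the electronic energy at B3LYP-D3(BJ)/def2-SVP in the gas phase stands at 13.4 kcal/mol below the complex of the two partners; N7-C5 is 1.81 Å long (bond order 0.74), N8-C2 is 1.74 Å long (0.83).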